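On the left of the board we draw `C=[CH:3]CC(O)CO.O=[C:9]=[NH:11]>>C=[C:3](CC(O)CO)[C:9](=O)[NH2:11]`, the first reaction, and on the right we draw `C/[CH:5]=[CH:2]\O.[H]/N=[C:10](\C)[NH2:4]>>[H]/N=[C:10](\C)[C@H:2](O)[C@H:5](C)[NH2:4]`, the second reaction. Let us read each drawing atom by atom, beginning on the left.

Going in, we have the alkene `C=[CH:3]CC(O)CO`. It is a chain of five carbons with a terminal double bond at one end and a hydroxyl group on each of the two carbons at the other end, and a methylene group separates the two ends. C3 is the inner carbon of the double bond, and H3 is the one hydrogen it carries. Beside it stands `O=[C:9]=[NH:11]`, isocyanic acid. C9 sits in the middle of that molecule with a double bond to oxygen and a double bond to N11, and N11 carries one hydrogen.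

What has to change between the two sides of the arrow? C3 is bonded to C9 in the product, so C9-C3 forms. H3 moves from carbon to nitrogen: C3-H3 breaks and N11-H3 forms. C9-N11 drops to a single bond. At the transition state the reacting atoms form a ring of four atoms: C3, C9, N11 and H3. The product is `C=[C:3](CC(O)CO)[C:9](=O)[NH2:11]`. C3 now carries a primary amide group in the place where H3 sat, C9 keeps its double bond to oxygen, and N11 carries two hydrogens. The terminal double bond and both hydroxyl groups stand in the product as they stood in the alkene.

The level is ωB97M-V/def2-TZVP on geometries from B3LYP-D3(BJ)/def2-SVP in the gas phase throughout; each barrier is counted from the separated molecules. A frequency calculation at B3LYP-D3(BJ)/def2-SVP gives the zero-point and thermal terms; the temperature is 298.15 K. The first reaction's barrier in kcal/mol: electronic energy 58.7; with zero-point energy 58.8; enthalpy 57.4; free energy (harmonic, 1 atm) 71.3; free energy (low modes after Grimme, 1 M) 69.4.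

Now we walk over to the right of the board. The alkene here is the enol `C/[CH:5]=[CH:2]\O`, with a hydroxyl group on C2 and a methyl group on C5. Beside it stands `[H]/N=[C:10](\C)[NH2:4]`, an amidine. C10 carries a methyl group, the amino nitrogen N4, and a double bond to a second nitrogen that bears one hydrogen.

Reading across the arrow, C10-N4 breaks, C10-C2 forms and N4-C5 forms. C2-C5 drops to a single bond. At the transition state the reacting atoms form a ring of four atoms: C10, C2, C5 and N4. The product is `[H]/N=[C:10](\C)[C@H:2](O)[C@H:5](C)[NH2:4]`, an open chain. C10 keeps its methyl group and its double bond to nitrogen, and its new neighbour is C2. C2 still carries the hydroxyl group and C5 still carries the methyl group, and both are drawn as stereocentres. The two alkene carbons end up with the amidine carbon on C2 and the amino nitrogen on C5.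

For the second reaction, in kcal/mol: 53.9 in electronic energy, 55.0 with zero-point energy, 53.5 as an enthalpy, 69.0 as a free energy (harmonic, 1 atm), 67.1 as a free energy (low modes after Grimme, 1 M). From 1 atm to 1 M both free-energy barriers fall by 1.9 kcal/mol at 298.15 K (RT ln 24.46): in each reaction two molecules become one saddle point. What is left of the last step once the standard state is set aside, 0.0 in the first reaction and 0.0 kcal/mol in the second, is the low modes' treatment after Grimme.

Back to the drawings, now side by side. Each one builds a new bond between two carbons and a new bond to a nitrogen, and each one passes through a ring of four reacting atoms. Each one also turns a double bond into a single bond: it joins carbon to nitrogen in the first reaction and carbon to carbon in the second reaction. The bond that breaks joins carbon to hydrogen in the first reaction and carbon to nitrogen in the second reaction. What travels is a hydrogen in the first reaction, going from carbon to nitrogen, and an amino group in the second reaction, going from one carbon to another. The first reaction keeps its alkene and ends with an amide; the second reaction gives up its enol double bond and ends with an amino alcohol that still has its carbon-nitrogen double bond. The atoms and groups around the reacting centres differ in many other ways as well. Reading across both drawings for the bonds to hydrogen, in the first reaction a hydrogen is among the atoms whose bonds form or break, in the second reaction none is; both start from two molecules and end as one; the two are paired because their electronic barriers lie within 5.0 kcal/mol, their heavy atoms within three, they share no molecule and are not of one class. The first reaction's barrier is the higher in both: by 4.8 kcal/mol in electronic energy and by 2.3 kcal/mol in free energy (low modes after Grimme, 1 M), a gap narrower by 2.5 kcal/mol. Zero-point energy changes the first reaction's barrier less the second's by -1.0, the step to enthalpy by +0.1, the step to free energy by -1.6 and the last step by 0.0 kcal/mol; a plus raises the first reaction's barrier against the second's. The largest of the four parts is that of the step to free energy; among pairs of this kind (a hydrogen at the changing bonds in one reaction alone; both from two molecules to one) chosen as this one is, computed alike, in which one step leads at all, it is that step in 42 of every 100. Going from enthalpy to free energy (harmonic, 1 atm) moves the second reaction's barrier by +15.5 and the first reaction's by +13.9 kcal/mol: the second reaction's step is the higher by 1.6 kcal/mol. The first reaction: translation +10.8, rotation +5.0, vibrations -1.9 kcal/mol: together the step of +13.9 kcal/mol from enthalpy to free energy (harmonic, 1 atm). The second reaction: translation +10.7, rotation +6.0, vibrations -1.2 kcal/mol: together the step of +15.5 kcal/mol from enthalpy to free energy (harmonic, 1 atm). The gap between the two steps comes from the motion of whole molecules (translation and rotation), 0.9 kcal/mol, and, the same way, from the vibrations, 0.7 kcal/mol; in 82 of 100 pairs of this kind in which this step leads the larger of the two differences comes from the motion of whole molecules. The zero-point step is the lower where a hydrogen is among the atoms whose bonds form or break, as in 67 of 100 pairs of this kind; here every pair of the kind is counted, whichever step leads, and only the two zero-point steps are compared.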